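`C[C@@H:9]([CH:8]=O)[CH2:5]N`

An aldehyde group and a methyl group sit on C9 of this amino aldehyde, and the neighbouring carbon C5 carries an amino group and two hydrogens, one of them H5: `C[C@@H:9]([CH:8]=O)[CH2:5]N>>C/[CH:9]=[CH:5]/N.O=[CH2:8]`.

The steps of one class all share one pattern of changing bonds between the same elements; in this step a carbon-hydrogen bond forms, a carbon-carbon bond breaks, a carbon-hydrogen bond breaks and a carbon-carbon single bond becomes a double bond; the members are steps that start from one molecule, taken from two public data sets and computed anew. Membership goes by the changing bonds and by which of them share an atom, not by what else the molecule bears; the largest member has 10 non-hydrogen atoms.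

The reactant is one open chain of three carbons, C5, C9 and C8, with the amino group at one end, the aldehyde at the other and the methyl branch in the middle. C9 also bears one hydrogen and is a stereocentre as drawn. H5 starts on C5 and ends on the aldehyde carbon C8: C5-H5 breaks and C8-H5 forms. In the same step C9-C8 breaks, and the chain parts into two molecules. C9-C5 rises to a double bond. At the saddle point the reacting atoms H5, C5, C9 and C8 form a ring of four atoms. One product is an enamine with a new double bond, drawn trans, between C9, which now bears the methyl group and one hydrogen, and C5, which now bears the amino group and one hydrogen. The other product is formaldehyde, in which C8 now bears the former H5 where C9 stood.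

Electronic energies in the gas phase, barriers from the minimum at the reactant end of the path; both levels on geometries from B3LYP-D3(BJ)/def2-SVP. +0.3 kcal/mol: by so much this step's barrier moves from M06-2X/def2-TZVP, 62.6 kcal/mol, to ωB97M-V/def2-TZVP, 62.9 kcal/mol. For that change the class's median is +0.2 kcal/mol over 309 steps computed alike; eight of ten lie between -1.6 kcal/mol and +1.3 kcal/mol; this step lies inside that span. The class's median move is small, +0.2 kcal/mol, so it is the allowance that counts; for a next step of this class computed alike, add the class's median to its barrier at M06-2X/def2-TZVP and allow 1.8 kcal/mol either way for the barrier at ωB97M-V/def2-TZVP: of the steps counted, eight of ten or more bear that out. This step's own barriers, 62.6 kcal/mol at M06-2X/def2-TZVP and 62.9 kcal/mol at ωB97M-V/def2-TZVP, differ by 0.3 kcal/mol; adding the median gives 62.8 kcal/mol and leaves 0.1 kcal/mol: within the allowance. This step is itself among the 309 steps counted.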